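`C[C@@:1]1(Oc2ccccc2)[CH2:6][C:7](=O)[CH2:5]1`

The bonds to look at are C6-C1, C5-C7, C6-C7 and C1-C5, in this reaction: `C[C@@:1]1(Oc2ccccc2)[CH2:6][C:7](=O)[CH2:5]1>>C[C:1](Oc1ccccc1)=[CH2:5].O=[C:7]=[CH2:6]`. As drawn, from left to right, this step is a [2+2] cycloreversion of a cyclobutanone to a ketene and an alkene. The starting material is a four-membered ring ketone with a methyl group and a phenoxy group on one ring carbon. By the labels, C7 is the carbonyl carbon, C1 carries the methyl group and the phenoxy oxygen and has no hydrogen, and C5 and C6 are methylene carbons, each bonded to both C1 and C7. The product side holds two separate molecules. One is the ketene, with C6 as its methylene end and C7 as the carbon that carries the oxygen. The other is the alkene, an enol ether, with C5 as its methylene end and C1 as its substituted end. To get there, C6-C1 breaks and C5-C7 breaks. No bond joins a pair of atoms that were unbonded in the reactant. C6-C7 rises to a double bond, and C1-C5 rises to a double bond. Electronic energies in the gas phase are used throughout; the two levels differ in how the energy is computed, not in the structures: the geometries are those of B3LYP-D3(BJ)/def2-SVP; reaction energies are differences between the separate, relaxed molecules of the two sides. At B3LYP-D3(BJ)/def2-SVP this step's reaction energy is 24.0 kcal/mol; at B3LYP-D3(BJ)/def2-TZVP it is 17.2 kcal/mol, a shift of -6.8 kcal/mol. In this class, with 53 steps counted, the median shift is -6.6 kcal/mol, with eight of ten between -7.3 kcal/mol and -6.1 kcal/mol; this step, one of those counted, lies inside that span. For a further step of this class, take 6.6 kcal/mol off the value at B3LYP-D3(BJ)/def2-SVP, and the result estimates that step's reaction energy at B3LYP-D3(BJ)/def2-TZVP; 0.7 kcal/mol is the margin, that span's farthest reach from its median; it is the shift's spread that the margin measures: how near either level comes to the true value is another matter. On this step: 24.0 kcal/mol less 6.6 kcal/mol gives 17.4 kcal/mol; the calculation at B3LYP-D3(BJ)/def2-TZVP has 17.2 kcal/mol; the two values lie 0.2 kcal/mol apart, inside the margin.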